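Which groups sit on the reacting atoms of `O=[C:6]=[CH:4]F.COC(=O)OC[CH:1]=[O:9]>>COC(=O)OC[C@@H:1]1[C@H:4](F)[C:6](=O)[O:9]1`? The step drawn here, read from left to right, is a [2+2] cycloaddition of a ketene with a carbonyl compound to a beta-lactone.

On the ketene `O=[C:6]=[CH:4]F`, C6 is the central carbon, with a double bond to its outer oxygen and a double bond to C4. C4 is the end carbon, and it bears one fluorine and one hydrogen.

What does the other molecule bring to the reacting atoms? `COC(=O)OC[CH:1]=[O:9]` is an aldehyde. C1 is its carbonyl carbon, doubly bonded to O9, and it bears one hydrogen and a methylene group. That methylene carries an oxygen, which belongs to a methyl carbonate group. The carbonyl carbon of this carbonate stands three bonds from C1.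

Which bonds change? Two bonds form between the two molecules. C4-C1 forms, joining the end carbon of the ketene to the aldehyde carbon. C6-O9 forms, joining the central carbon of the ketene to the aldehyde oxygen. C4-C6 drops to a single bond, and C1-O9 drops to a single bond. The double bond from C6 to its outer oxygen stays as drawn, as do the carbon-fluorine bond and the carbonate group.

What is new in the product `COC(=O)OC[C@@H:1]1[C@H:4](F)[C:6](=O)[O:9]1`? It holds a four-membered ring of three carbons and one oxygen. The ring carries a carbonyl group at C6, the fluorine at C4, and the methylene with its carbonate at C1. C1 and C4 are now stereocentres, each drawn with a single configuration.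

Counted from the separated molecules: electronic energies, gas phase, geometries from B3LYP-D3(BJ)/def2-SVP throughout. This step's barrier reads 9.7 kcal/mol at B3LYP-D3(BJ)/def2-SVP and 12.4 kcal/mol at B3LYP-D3(BJ)/def2-TZVP, a move by +2.7 kcal/mol. Its class, 357 steps computed alike, has a median of +3.0 kcal/mol for that change, with eight of ten from +2.2 kcal/mol to +4.1 kcal/mol: this step lies inside that span. For a next step of this class computed alike: add the class's median to the barrier at B3LYP-D3(BJ)/def2-SVP and allow for 1.1 kcal/mol: so near the sum came to the barrier at B3LYP-D3(BJ)/def2-TZVP in eight of ten or more of these steps. For this step too the sum came within the allowance: 12.7 kcal/mol, 0.3 kcal/mol from its barrier at B3LYP-D3(BJ)/def2-TZVP.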